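How high is the barrier when a ruthenium hydride meets an aromatic aldehyde? Here is the step: `C(=N\Nc1nc(-c2ccccc2)cs1)/c1ccccc1[CH:2]=[O:3].[RuH2:1]<-1<-2(<-[C-]#[O+])<-[P](C)(CC[NH:4]2CC[P]1(C)C)C>>C(=N\Nc1nc(-c2ccccc2)cs1)/c1ccccc1[CH2:2][O-:3].[RuH+:1]<-1<-2(<-[P](C)(CC[NH:4]1CC[P]2(C)C)C)<-[C-]#[O+]`. The drawing shows a hydride transfer from ruthenium to a carbonyl carbon, which gives an ion pair. At the start Ru1 carries carbon monoxide and an amine pincer with two dimethylphosphino arms. The neural network potential OrbMol v2 yielded both geometries and energies. H1 is one of the hydrides on Ru1, and H4 sits on N4 of the pincer. On the partner, C2 is the aldehyde carbon and O3 its oxygen, on a benzene ring that also carries a hydrazone group. In the drawing C2-H1 forms while Ru1-H1 breaks.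

The forecaster was given the drawing, the kind of step, the method and a note on the starting form, but no number. The forecaster reasoned that each hydride sat opposite a strong donor, which left H1 hydridic and loosely held despite the acceptor pull of carbon monoxide. It judged the small, electron-rich phosphine arms to add to this push while leaving the metal open. It rated the aldehyde a reasonably good acceptor, with conjugation to the hydrazone costing a little electrophilicity. It took H4 as the decisive feature, a hydrogen able to hold O3 by a hydrogen bond and steady the growing alkoxide on an outer-sphere path that needed no vacant site. It reasoned that the gas phase gave no help with charge separation, which pointed to a fairly late saddle and an ion pair held only by close attraction. It also expected the starting minimum to be a hydrogen-bonded encounter complex, which added slightly to the barrier. Weighing all this, it settled on a modest barrier, with Ru1-H1 somewhat stretched and the C2-H1 distance still long.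

Now the calculation. OrbMol v2 aims to copy ωB97M-V/def2-TZVPD, and a small network taught at this level on similar steps corrected its electronic energies. The two molecules make up a single complex at the start. Barriers count from the starting form, as gas-phase electronic energy. The answer is a climb of 3.4 kcal/mol to the saddle point. Only one starting arrangement and conformer of the partners was followed. For the barrier the guess came to 9.0 kcal/mol, 5.6 kcal/mol too high. The end lies at -0.8 kcal/mol against the start, which counts as level. Zero-point energy is missing from the electronic energies, and a hydrogen moves in this step.

Next, the geometry. C2-H1 stands at 1.64 Å in the transition structure, and the guess for C2-H1 in the transition structure, 1.55 Å, came out 0.09 Å too short. At the transition state Ru1-H1 measures 1.74 Å, and for Ru1-H1 at the transition state the forecast stood at 1.82 Å, 0.08 Å too long. O3···H4 is 2.07 Å at the saddle point, and at the transition state N4-H4 is 1.02 Å. O3-C2 is 1.24 Å at the saddle, and the angle Ru1-H1-C2 measures 144° at the saddle point. The angle N4-H4-O3 measures 144° at the transition state, and Ru1-N4 is 2.18 Å at the transition state. At the end H4 is still on N4 and holds O3, and the two ions lie together as a pair, and at the end H1 still bridges to Ru1, although the drawing gives no bond. No bond lengths are given for the start and the end, as too few were checked.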